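`COc1cccc([C:5]2=[C:8](C(F)(F)F)[CH2:3][N:9]=[N:2][CH2:6]2)c1>>COc1cccc([C:5]([C:8](C(F)(F)F)=[CH2:3])=[CH2:6])c1.[N:9]#[N:2]`

`CC(C)[C:5]1=[C:8](C(F)(F)F)[CH2:3][N:9]=[N:2][CH2:6]1>>CC(C)[C:5]([C:8](C(F)(F)F)=[CH2:3])=[CH2:6].[N:9]#[N:2]`

The pair shown is made of two reactions of a single class: from left to right as drawn, a retro-Diels-Alder loss of dinitrogen from a 3,6-dihydropyridazine to a diene each time.

One group separates the two structures: the 3-methoxyphenyl member has a 3-methoxyphenyl group on C5, the isopropyl member an isopropyl group on C5. Now the drawings, both members at once. The left-hand side of each reaction is one molecule, a six-membered ring running C5, C8, C3, N9, N2, C6 and back to C5. The right-hand side is two molecules: an open chain of four carbons, C3, C8, C5, C6, and dinitrogen, made of N9 and N2. Gone on the right-hand side are C3-N9 and C6-N2, the two bonds that tie the nitrogens to the carbons, and the ring is gone with them. C3-C8 rises to a double bond, and C5-C6 rises to a double bond. C8-C5 drops to a single bond. N2-N9 rises from a double to a triple bond.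

Where the changed group sits, then. On the left-hand side it stands on ring atom C5, an atom at one end of both C8-C5 and C5-C6. Of the two bonds that break, C6-N2 has its carbon next to C5, and C3-N9 has its carbon two bonds from C5. On the right-hand side the group stands on C5 again, now an inner carbon of the chain, bonded to C8 and to the chain end C6.

The structures of reactants and products were optimised once, at B3LYP-D3(BJ)/def2-SVP, and both levels use them; a difference of 1.0 kcal/mol or less is too close to call; above that, the lower reaction energy is the more negative or less positive one; a reaction energy is, for both members, the difference between the separate, relaxed molecules of the two sides, left-hand side subtracted from right-hand side; the reaction energies compared are electronic ones, for the gas phase.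

The reaction energies at M06-2X/def2-TZVP are -36.8 kcal/mol (the 3-methoxyphenyl member) and -35.4 kcal/mol (the isopropyl member): a difference of 1.4 kcal/mol, and the 3-methoxyphenyl member lies lower.

For the reaction energy at ωB97M-V/def2-TZVP the calculation returns -35.5 kcal/mol for the 3-methoxyphenyl member and -34.4 kcal/mol for the isopropyl member: the 3-methoxyphenyl member is lower in reaction energy by 1.1 kcal/mol.

Subtracting the 3-methoxyphenyl member's reaction energy from the isopropyl member's gives the energy of a formal exchange: the isopropyl member's reaction forwards, the 3-methoxyphenyl member's backwards.

From M06-2X/def2-TZVP to ωB97M-V/def2-TZVP, +1.3 kcal/mol is the shift of the 3-methoxyphenyl member's reaction energy and +1.0 kcal/mol that of the isopropyl member's; the difference between the two changes by 0.3 kcal/mol, from +1.4 kcal/mol to +1.1 kcal/mol.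

From 253 reactions of this class 315 pairs were formed and counted: the median shift of a reaction energy is 1.2 kcal/mol in size, the median change of a difference 0.3 kcal/mol; eight in ten differences change by 0.6 kcal/mol or less; for the 227 pairs that can be ranked at M06-2X/def2-TZVP, the ranking at ωB97M-V/def2-TZVP is the same in 211, reversed in none and too close to call in 16; this pair was itself counted.

On a further pair from this class, the difference at M06-2X/def2-TZVP serves as the estimate at ωB97M-V/def2-TZVP, to within 0.6 kcal/mol eight times out of ten; the ranking is kept in 211 of 227 ranked pairs; the 0.3 kcal/mol of a difference compares with 1.2 kcal/mol for a reaction energy on its own: at least double; the counts compare one setting with the other and give no verdict on either level.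

Carried over unchanged, this pair's difference would be off by 0.3 kcal/mol, within the 0.6 kcal/mol allowed; and the 3-methoxyphenyl member keeps the lower reaction energy from M06-2X/def2-TZVP to ωB97M-V/def2-TZVP.

How often such an estimate holds was counted on some computed cases of the class; for further cases it may hold less often.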